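`C[N-:1][N+:6]#[C:9]c1ccc(F)cc1.CCO[C:4]#[CH:3]`

A student asks: what does the group on C4 do to the barrier when this nitrile imine closes onto a terminal alkyne?

Let us start with the drawings and take them slowly. Here is the ethoxy member as a whole reaction: `C[N-:1][N+:6]#[C:9]c1ccc(F)cc1.CCO[C:4]#[CH:3]>>CCO[c:4]1[n:1](C)[n:6][c:9](-c2ccc(F)cc2)[cH:3]1`. The left-hand partner, `C[N-:1][N+:6]#[C:9]c1ccc(F)cc1`, is the same molecule in all four members. Walk along its chain of atoms. N1 carries a methyl group and a negative formal charge, N6 stands in the middle with a positive formal charge, and C9 is drawn triply bonded to N6 and carries a phenyl ring that bears fluorine. The two ends of that chain, N1 and C9, are the atoms that react.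

The other partner is a terminal alkyne. C3 keeps its hydrogen and has no other group on it, while C4 carries whatever varies. So each group sits directly on one of the reacting atoms, and C3 is the next atom beyond C4. Nothing changes at N1, N6 or C9 from member to member.

Now the four groups. In the ethoxy member, `[CH:3]#[C:4]OCC`, an oxygen is bonded straight to C4, and a chain of two carbons hangs from that oxygen. In the 2-thienyl member, `[CH:3]#[C:4]c1cccs1`, C4 is joined to a carbon of a five-membered ring, and the sulfur of that ring is the neighbour of this carbon. In the cyclopropyl member, `[CH:3]#[C:4]C1CC1`, C4 is joined to a ring of three carbons. In the methoxymethyl member, `[CH:3]#[C:4]COC`, C4 is joined to a methylene carbon, and the oxygen stands behind that methylene with a methyl group on its far side.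

You can sort them in two ways. By the atom joined to C4, the ethoxy member stands alone with oxygen, and the other three attach through carbon. By what the group contains, the 2-thienyl and cyclopropyl members hold rings, while the ethoxy and methoxymethyl members both hold an oxygen, at different distances from C4.

What must happen is the same everywhere: two bonds form, C9-C3 and N1-C4. The product of the ethoxy member is `CCO[c:4]1[cH:3][c:9](-c2ccc(F)cc2)[n:6][n:1]1C`, a pyrazole whose ring of five atoms runs through N1, N6, C9, C3 and C4. Look at where the groups end up in that ring. The group from C4 stands beside the methylated N1, and the hydrogen stays on C3, between C4 and the carbon with the fluorine-bearing phenyl ring.

Before any number, consider what a forecaster would make of these drawings. The forecaster reasoned that anything making C3 more nucleophilic should speed the closure. The forecaster expected that the oxygen of the ethoxy group would push electron density onto C3, and that this member would have the lowest barrier. The 2-thienyl ring should conjugate with the alkyne and let the transition state delocalize over the ring, which would put that member second. The cyclopropyl group was thought to be a weak donor through its bent bonds, and it should come third. The forecaster judged that the methoxymethyl group would offer no conjugation and that its oxygen would slightly reduce the nucleophilicity of C3, so this member should have the highest barrier.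

Now we can go to the numbers. The setting, unless another is named: electronic energy, ωB97M-V/def2-TZVP//B3LYP-D3(BJ)/def2-SVP, the gas phase, with a barrier measured from the separated molecules.

Here are the barriers. The blind forecast that the barriers would rise in the order the ethoxy member, the 2-thienyl member, the cyclopropyl member and the methoxymethyl member does not hold: in rising order of the barrier in electronic energy above the separated molecules at ωB97M-V/def2-TZVP//B3LYP-D3(BJ)/def2-SVP in the gas phase: the methoxymethyl member, 5.3 kcal/mol; the 2-thienyl member, 6.7 kcal/mol; the ethoxy member, 8.7 kcal/mol, and the cyclopropyl member, 9.2 kcal/mol, about the same. The series covers a range of 3.9 kcal/mol between the lowest and the highest value of the barrier in electronic energy above the separated molecules at ωB97M-V/def2-TZVP//B3LYP-D3(BJ)/def2-SVP in the gas phase in the series.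

Does the reaction energy go along with the barrier here? In rising order of the reaction energy in electronic energy between the separate, relaxed molecules of the two sides at ωB97M-V/def2-TZVP//B3LYP-D3(BJ)/def2-SVP in the gas phase: the ethoxy member, -122.9 kcal/mol; the methoxymethyl member, -116.9 kcal/mol; the cyclopropyl member, -114.7 kcal/mol, and the 2-thienyl member, -114.2 kcal/mol, about the same.

Among the four members, in two of the four pairs that differ in both, the lower barrier in electronic energy above the separated molecules at ωB97M-V/def2-TZVP//B3LYP-D3(BJ)/def2-SVP in the gas phase goes with the lower reaction energy between the separate, relaxed molecules of the two sides, in the other two with the higher: the two do not go one way together; in one further pair the barrier differs though the reaction energy does not.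

Now to the saddle point itself. By bond order is meant the Wiberg bond order in the IAO basis, by charge the IAO charge, at B3LYP-D3(BJ)/def2-SVP. The transition state is early in all four members.

Look at the two new contacts one at a time. For C9-C3 the optimised structures have a C9-C3 distance of 2.33 Å at the transition state of the methoxymethyl member and a C9-C3 distance of 2.33 Å at the transition state of the ethoxy member; beside them stand a C9-C3 distance of 2.32 Å at the transition state of the cyclopropyl member and a C9-C3 distance of 2.32 Å at the transition state of the 2-thienyl member. The second contact comes next. In rising order of the length of N1-C4 at the transition state: the methoxymethyl member, 2.48 Å; the 2-thienyl member, 2.54 Å, and the cyclopropyl member, 2.54 Å, and the ethoxy member, 2.56 Å, about the same.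

Charges are the last thing to compare, again one atom at a time. The nitrogen end comes first: in rising order of the charge on N1 at the transition state: the ethoxy member, -0.26 e; the cyclopropyl member, -0.22 e, and the methoxymethyl member, -0.22 e, and the 2-thienyl member, -0.21 e, about the same. Then the alkyne, where the computed values on its hydrogen-bearing carbon include -0.23 e on C3 at the transition state of the 2-thienyl member and -0.25 e on C3 at the transition state of the methoxymethyl member. The remaining two are -0.26 e on C3 at the transition state of the cyclopropyl member and -0.34 e on C3 at the transition state of the ethoxy member.

Does the charge on C3 go along with the barrier?

Among the four members, in every pair that differs in both, the lower barrier in electronic energy above the separated molecules at ωB97M-V/def2-TZVP//B3LYP-D3(BJ)/def2-SVP in the gas phase goes with the less negative charge on C3 at the transition state; in two further pairs the barrier differs though that charge does not.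

The neighbouring atom carries 0.16 e on C4 at the transition state of the ethoxy member and -0.02 e on C4 at the transition state of the cyclopropyl member. The other two members have -0.04 e on C4 at the transition state of the methoxymethyl member and -0.05 e on C4 at the transition state of the 2-thienyl member.

Does the charge on C4 go along with the barrier?

Among the four members, in every pair that differs in both, the lower barrier in electronic energy above the separated molecules at ωB97M-V/def2-TZVP//B3LYP-D3(BJ)/def2-SVP in the gas phase goes with the more negative charge on C4 at the transition state; in two further pairs the barrier differs though that charge does not.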